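I start with what is drawn. The dipole is `FC(F)(F)[C:1]#[N+:2][O-:9]`. C1 carries the trifluoromethyl group and is triply bonded to N2, and N2 bears O9. The partner is `O=C1C=C(Cl)C(=O)[CH:4]=[CH:8]1`, a six-membered ring with two carbonyl groups. C4 and C8 each carry one hydrogen, and each sits next to a carbonyl carbon. The chlorine sits on the other double bond of the ring. C1-C4 forms and O9-C8 forms. C1-N2 drops to a double bond, and C4-C8 drops to a single bond. The product is `O=C1C=C(Cl)C(=O)[C@@H:4]2[C:1](C(F)(F)F)=[N:2][O:9][C@H:8]12`.

How high is the climb? The forecaster reasoned that the trifluoromethyl group pulls electron density out of the dipole. It thought that the ring partner is electron-poor as well, so that the orbital match would be less than ideal. Still, the forecaster argued that such dipoles add readily to almost anything, and it expected a barrier somewhat above that of a well-matched pair. For the reaction energy, the forecaster reasoned that two new sigma bonds replace two pi components, which should release much energy. It expected some of that to be taken back by lost cross-conjugation in the ring.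

Now I need a convention: unless something else is named, an energy here is an electronic energy at ωB97M-V/def2-TZVP on geometries from B3LYP-D3(BJ)/def2-SVP in the gas phase, and a barrier is counted from the separated molecules. I commit to the bare energy as my reference, and the saddle point shows a barrier in electronic energy above the separated molecules at ωB97M-V/def2-TZVP//B3LYP-D3(BJ)/def2-SVP in the gas phase that comes to 10.5 kcal/mol. On the height of the saddle point, the blind forecast of 10.0 kcal/mol for the barrier in electronic energy above the separated molecules at ωB97M-V/def2-TZVP//B3LYP-D3(BJ)/def2-SVP in the gas phase was 0.5 kcal/mol too low, which counts as a hit. The product side comes next, with a reaction energy in electronic energy between the separate, relaxed molecules of the two sides at ωB97M-V/def2-TZVP//B3LYP-D3(BJ)/def2-SVP in the gas phase that comes to -44.8 kcal/mol. The blind forecast of -38.0 kcal/mol for the reaction energy in electronic energy between the separate, relaxed molecules of the two sides at ωB97M-V/def2-TZVP//B3LYP-D3(BJ)/def2-SVP in the gas phase was 6.8 kcal/mol too high.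

I go on through the kinds of energy. With the vibrations at rest added, going from electronic energy to electronic energy with zero-point energy at B3LYP-D3(BJ)/def2-SVP in the gas phase moves the barrier, counted from the separated molecules, by 0.5 kcal/mol, which counts as about the same. For the thermal step, going from electronic energy to enthalpy at B3LYP-D3(BJ)/def2-SVP in the gas phase moves the barrier, counted from the separated molecules, by 0.1 kcal/mol, which counts as about the same. The free energy of activation is the free energy of the transition state minus that of the chosen starting point, and it is the quantity that enters a rate. For it, going from electronic energy to free energy (harmonic, 1 atm) at B3LYP-D3(BJ)/def2-SVP in the gas phase raises the barrier, counted from the separated molecules, by 14.0 kcal/mol. I change the treatment of the soft vibrations and the standard state, and I arrive at a barrier in free energy (low modes after Grimme, 1 M) above the separated molecules at ωB97M-V/def2-TZVP//B3LYP-D3(BJ)/def2-SVP in the gas phase that comes to 22.9 kcal/mol.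

Where do I start counting? The two partners form a complex, and from there the same saddle point has a barrier in electronic energy above the complex of the two partners at ωB97M-V/def2-TZVP//B3LYP-D3(BJ)/def2-SVP in the gas phase that comes to 15.3 kcal/mol.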